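A: Look at the reacting atoms in `CC(C)(C)[C:2]1=[C:9](C)[CH2:3][N:4]=[N:1][CH2:5]1>>CC(C)(C)[C:2]([C:9](C)=[CH2:3])=[CH2:5].[N:1]#[N:4]`. A tert-butyl group sits on C2 and a methyl group on C9, while C3 and C5 are methylene carbons bonded to N4 and N1.

B: Which bonds have to change?

A: C3-N4 and C5-N1 break. C2-C9 drops to a single bond, C5-C2 and C9-C3 rise to double bonds, and N4-N1 rises to a triple bond.

As drawn, from left to right, this step is a retro-Diels-Alder loss of dinitrogen from a 3,6-dihydropyridazine to a diene.

B: What would one expect from the structures alone?

A: The forecaster expected both carbon-nitrogen bonds to stretch in synchrony, with six electrons shifting in a cyclic array. The forecaster expected ring opening to ease the barrier somewhat by parting the tert-butyl and methyl groups on adjacent ring carbons.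

B: And the energy of the whole step?

A: The forecaster reasoned that forming dinitrogen would pull the reaction downhill. A diene twisted by those same two groups should trim that gain.

B: Then how high is the barrier?

A: For the energies, unless something else is named, an energy here is an electronic energy at ωB97M-V/def2-TZVP on geometries from B3LYP-D3(BJ)/def2-SVP in the gas phase, and a barrier is counted from the reactant at its lowest located minimum. The calculation gives a barrier in electronic energy above the reactant at its lowest located minimum at ωB97M-V/def2-TZVP//B3LYP-D3(BJ)/def2-SVP in the gas phase that comes to 15.5 kcal/mol.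

The blind forecast of 32.0 kcal/mol for the barrier in electronic energy above the reactant at its lowest located minimum at ωB97M-V/def2-TZVP//B3LYP-D3(BJ)/def2-SVP in the gas phase was 16.5 kcal/mol too high.

B: Where else could the count start?

A: The path has its own reactant end, and that zero comes with a barrier in electronic energy above the minimum at the reactant end of the path at ωB97M-V/def2-TZVP//B3LYP-D3(BJ)/def2-SVP in the gas phase that comes to 15.5 kcal/mol.

B: Now keep the structures and change the level.

A: Keeping the structures of the saddle point and of the minima on both sides as B3LYP-D3(BJ)/def2-SVP gave them, the barrier in electronic energy above the reactant at its lowest located minimum in the gas phase is 12.4 kcal/mol at B3LYP-D3(BJ)/def2-SVP, 14.8 kcal/mol at M06-2X/6-31G(d), 14.4 kcal/mol at M06-2X/def2-TZVP, 16.7 kcal/mol at ωB97X-D/6-311+G(d,p) and 15.5 kcal/mol at ωB97M-V/def2-TZVP.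

B: And measured against the level of the geometry?

A: Taking the levels in turn, in electronic energy in the gas phase, the change from B3LYP-D3(BJ)/def2-SVP to M06-2X/6-31G(d)//B3LYP-D3(BJ)/def2-SVP raises the barrier, counted from the reactant at its lowest located minimum, by 2.5 kcal/mol. Next, in electronic energy in the gas phase, the change from B3LYP-D3(BJ)/def2-SVP to M06-2X/def2-TZVP//B3LYP-D3(BJ)/def2-SVP raises the barrier, counted from the reactant at its lowest located minimum, by 2.0 kcal/mol. Finally, in electronic energy in the gas phase, the change from B3LYP-D3(BJ)/def2-SVP to ωB97X-D/6-311+G(d,p)//B3LYP-D3(BJ)/def2-SVP raises the barrier, counted from the reactant at its lowest located minimum, by 4.3 kcal/mol.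

B: Where does the step lead?

A: The path ends at a reaction energy in electronic energy between the minima at the two ends of the path at ωB97M-V/def2-TZVP//B3LYP-D3(BJ)/def2-SVP in the gas phase that comes to -37.4 kcal/mol. The geometry's own level has a reaction energy in electronic energy between the minima at the two ends of the path at B3LYP-D3(BJ)/def2-SVP in the gas phase that comes to -32.5 kcal/mol. The step also shows a reaction energy in electronic energy between the separate, relaxed molecules of the two sides at ωB97M-V/def2-TZVP//B3LYP-D3(BJ)/def2-SVP in the gas phase that comes to -36.4 kcal/mol.

The blind forecast of -42.0 kcal/mol for the reaction energy in electronic energy between the separate, relaxed molecules of the two sides at ωB97M-V/def2-TZVP//B3LYP-D3(BJ)/def2-SVP in the gas phase was 5.6 kcal/mol too low.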